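The question is how high the barrier of this step stands and what that figure becomes in each kind of energy. The reaction as drawn is `O=c1o[cH:9][cH:7][cH:8][cH:1]1.C/[CH:3]=[CH:5]/C=O>>C[C@H:3]1[C@H:9]2OC(=O)[C@H:1]([CH:8]=[CH:7]2)[C@@H:5]1C=O`. In `O=c1[cH:1][cH:8][cH:7][cH:9]o1`, C9 stands next to the ring oxygen and C1 next to the ring carbonyl group. In `C/[CH:3]=[CH:5]/C=O`, C3 bears the methyl group and C5 bears the aldehyde group. The step drawn here, read from left to right, is a Diels-Alder reaction of a 2-pyrone with an alkene. Two bonds form, C1-C5 and C9-C3, and the two molecules become one bridged bicyclic product.

From the structures one would expect a reluctant diene, since delocalization in the ring and the withdrawing lactone group should reduce its reactivity. The forecaster reasoned that the aldehyde group should lower the barrier by polarizing the alkene. It expected the methyl group on C3 to add cost at the forming C9-C3 bond. The forecaster reasoned that trading two pi bonds for two sigma bonds should release much energy. It expected the loss of ring stabilization and the bridged product to reduce that gain. The step should still run downhill.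

Unless the sentence names something else, read every energy as electronic energy at ωB97M-V/def2-TZVP on geometries from B3LYP-D3(BJ)/def2-SVP in the gas phase and every barrier as measured from the separated molecules. For the bare electronic energy the calculation arrives at a barrier of 19.1 kcal/mol in electronic energy above the separated molecules at ωB97M-V/def2-TZVP//B3LYP-D3(BJ)/def2-SVP in the gas phase. The blind forecast of 24.0 kcal/mol for the barrier in electronic energy above the separated molecules at ωB97M-V/def2-TZVP//B3LYP-D3(BJ)/def2-SVP in the gas phase lies 4.9 kcal/mol over the calculated value. Zero-point energy is the next term, and the result is a barrier of 20.8 kcal/mol in electronic energy with zero-point energy above the separated molecules at ωB97M-V/def2-TZVP//B3LYP-D3(BJ)/def2-SVP in the gas phase.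

The enthalpy of activation is the enthalpy difference between the saddle point and the separated molecules: electronic energy with zero-point energy and thermal energy, plus the pressure-volume term. Enthalpy comes out as a barrier of 20.0 kcal/mol in enthalpy above the separated molecules at ωB97M-V/def2-TZVP//B3LYP-D3(BJ)/def2-SVP in the gas phase. Free energy then brings the climb to a barrier of 34.3 kcal/mol in free energy (harmonic, 1 atm) above the separated molecules at ωB97M-V/def2-TZVP//B3LYP-D3(BJ)/def2-SVP in the gas phase. The treatment of the low modes gives a barrier of 34.6 kcal/mol in free energy (low modes after Grimme, 1 atm) above the separated molecules at ωB97M-V/def2-TZVP//B3LYP-D3(BJ)/def2-SVP in the gas phase. The other standard state gives a barrier of 32.4 kcal/mol in free energy (harmonic, 1 M) above the separated molecules at ωB97M-V/def2-TZVP//B3LYP-D3(BJ)/def2-SVP in the gas phase. With both choices the figure is a barrier of 32.7 kcal/mol in free energy (low modes after Grimme, 1 M) above the separated molecules at ωB97M-V/def2-TZVP//B3LYP-D3(BJ)/def2-SVP in the gas phase.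

The path ends with a reaction energy that comes to -21.7 kcal/mol in electronic energy between the minima at the two ends of the path at ωB97M-V/def2-TZVP//B3LYP-D3(BJ)/def2-SVP in the gas phase. The geometry method alone returns a reaction energy that comes to -14.0 kcal/mol in electronic energy between the minima at the two ends of the path at B3LYP-D3(BJ)/def2-SVP in the gas phase. The separated molecules show a reaction energy that comes to -26.5 kcal/mol in electronic energy between the separate, relaxed molecules of the two sides at ωB97M-V/def2-TZVP//B3LYP-D3(BJ)/def2-SVP in the gas phase. On this last quantity, the blind forecast of -20.0 kcal/mol for the reaction energy in electronic energy between the separate, relaxed molecules of the two sides at ωB97M-V/def2-TZVP//B3LYP-D3(BJ)/def2-SVP in the gas phase lies 6.5 kcal/mol over the calculated value.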